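I look at the drawing: `C1(=C(CC)SC[C@@H](C(=O)OCC)N1)[C:1](=O)[O-:2].c1c([CH2:5][Br:4])ccc(F)c1>>[CH2:5]([O:2][C:1](=O)C1N[C@H](C(=O)OCC)CSC=1CC)c1ccc(cc1)F.[Br-:4]`. The fluorobenzyl bromide holds C5. C5 is a methylene carbon, and it carries Br4 and a benzene ring with a para fluorine. The substrate holds O2. O2 is a carboxylate oxygen on C1, and it bears the negative charge as drawn. C1 sits on a ring carbon of a six-membered ring that contains sulfur and nitrogen. That ring carbon is bonded to the ring nitrogen and double-bonded to the carbon with the ethyl group.

Now the bonds. O2-C5 forms. C5-Br4 breaks. In kind, the step is a displacement of halide from an alkyl halide by a carboxylate.

What would one expect from these structures? The forecaster pictured a backside attack of O2 on C5. It reasoned that a bare carboxylate should be a strong nucleophile. The forecaster thought that the hydrogen on the ring nitrogen should temper the anion somewhat, and that donation from the ring should partly offset this. It argued that the ring on C5 should stabilize a charge-delocalized transition state. The forecaster reasoned that a clearly exothermic step should favour an early transition state. It expected a loose structure with O2-C5 long and C5-Br4 stretched. The forecaster thought that binding between the partners should make the barrier larger.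

I commit to the geometry now. The reactant shows C5-Br4 at 1.98 Å in the path's first minimum. The saddle point has O2-C5 measuring 2.07 Å and C5-Br4 at 2.46 Å at the saddle. On the forming bond, the forecast of 2.05 Å for O2-C5 is 0.02 Å shorter than the calculated value. The guess of 2.36 Å for C5-Br4 is 0.10 Å shorter than the calculated value. In the product I find O2-C5 of length 1.46 Å in the path's last minimum.

What angle do O2, C5 and Br4 make? I read an angle O2-C5-Br4 of 167° at the transition state.

Next, the bond orders. GFN2-xTB provided charges and Wiberg bond orders. The saddle point has an O2-C5 bond order of 0.29 at the transition state and a C5-Br4 bond order of 0.50. On the carboxylate side I note a C1-O2 bond order of 1.40.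

Which partner gives electrons? The substrate has given up charge at the saddle point, and the fluorobenzyl bromide has taken up charge at the transition state.

One question remains: how large is the barrier? Gas-phase free energy (low modes treated after Grimme, at 298 K and 1 atm) is meant, measured from the partners' complex, if nothing else is said. A neural network potential named OrbMol v2 yielded both geometries and energies. The step has a barrier that comes to 13.0 kcal/mol. The blind forecast of 13.0 kcal/mol for the barrier is exactly the calculated value. The barrier is that of a single initial conformer. The potential imitates ωB97M-V/def2-TZVPD.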